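Let's start with the bonds, class: in `C[C@@H:3]1[S:5][CH:4]=[C:1]1CC#N>>C/[CH:3]=[C:1](\CC#N)[CH:4]=[S:5]`, S5-C3 has to break, and the drawing shows no new sigma bond anywhere. Now read the remaining changes off the two structures. S5-C4 rises to a double bond. C1-C3 rises to a double bond. C4-C1 drops to a single bond. So the electrons of three neighbouring bonds all have to be reorganised in this one step.

As drawn, from left to right, this step is a four-electron ring opening of a 2H-thiete.

What sits on these atoms? The ring as drawn has four members: C1, C3, C4 and S5. C3 carries a methyl group and a hydrogen, C4 carries a hydrogen, and C1 carries a methylene group that bears the cyano group. Once the ring has opened, you have an open chain running C3, C1, C4, S5, with sulfur at one end.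

So here are your questions. How far does the breaking bond stretch on the way to the saddle point? Do the neighbouring bonds wait, or do they respond while it stretches? And how high is the climb?

Take the stretch. The reactant has an S5-C3 distance of 1.89 Å at the reactant end of the path, and the saddle point has an S5-C3 distance of 2.49 Å at the transition state. To follow the electrons, we need a measure: by bond order is meant the Wiberg bond order in the IAO basis, by charge the IAO charge, at B3LYP-D3(BJ)/def2-SVP. In the calculation, S5-C3 has made 49% of its change in bond order at the transition state, with a bond order of 0.56 for S5-C3.

What about the neighbours? The same structure shows a bond order of 1.39 for S5-C4, a bond order of 1.27 for C1-C3 and a bond order of 1.54 for C4-C1. Where on the path are we, then? The transition state is central, and the path runs in one stage.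

How is charge placed at the two ends of the breaking bond? S5 has a charge of 0.10 e on S5 at the reactant end of the path, then a charge of -0.07 e on S5 at the transition state. C3 has a charge of -0.13 e on C3 at the reactant end of the path, then a charge of -0.01 e on C3 at the transition state.

Now for the energy, and here you need the convention: unless something else is named, barriers are counted from the reactant at its lowest located minimum and given in free energy (low modes after Grimme, 1 atm), in the gas phase, at ωB97M-V/def2-TZVP//B3LYP-D3(BJ)/def2-SVP. Does the answer depend on the functional and basis set? Keeping the structures of the saddle point and of the minima on both sides as B3LYP-D3(BJ)/def2-SVP gave them, the barrier in free energy (low modes after Grimme, 1 atm) above the reactant at its lowest located minimum in the gas phase is 20.0 kcal/mol at B3LYP-D3(BJ)/def2-SVP, 19.5 kcal/mol at B3LYP-D3(BJ)/6-31G(d), 19.8 kcal/mol at B3LYP-D3(BJ)/def2-TZVP, 25.5 kcal/mol at ωB97X-D/def2-SVP and 25.7 kcal/mol at ωB97M-V/def2-TZVP.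

Does a continuum medium move the barrier? Going from the gas phase to the SMD (solvation model based on density) continuum model of acetonitrile at B3LYP-D3(BJ)/def2-SVP, in electronic energy, lowers the barrier, counted from the reactant at its lowest located minimum, by 1.4 kcal/mol.

And where does the step end? For `C/C=C(/C=S)CC#N`, the calculation gives a -4.7 kcal/mol reaction energy at ωB97M-V/def2-TZVP//B3LYP-D3(BJ)/def2-SVP in the gas phase, in free energy (low modes after Grimme, 1 atm), between the reactant and the product, each at its lowest located minimum.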